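Groups on the reacting atoms, as drawn in `C[C-:5]=[N+:3]=[C:8](O)[CH2:2][CH3:7]>>C[C:5](=[N:3][C:8](O)=[CH2:2])[CH3:7]`: C5 has a methyl group and a formal negative charge, N3 has a formal positive charge, C8 has a hydroxyl group and the methylene carbon C2, and C2 has the methyl carbon C7.

The class of this step gathers steps that start from one molecule, drawn from a public data set and recomputed alike, in each of which, as here, a carbon-carbon bond forms, a carbon-carbon bond breaks, a carbon-carbon single bond becomes a double bond and a carbon-nitrogen double bond becomes a single bond.

In the steps of one class the same bonds change and the same ones share an atom; the members have at most 9 non-hydrogen atoms.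

The reactant is an open chain of seven non-hydrogen atoms, with N3 at the centre of two cumulated double bonds, one to C5 and one to C8. C5 has no hydrogen, C2 has two and C7 has three. Along the chain, C7 and C5 stand four bonds apart. Two carbon-carbon bonds are at stake, and they share C7: C7-C5 forms and C7-C2 breaks, which hands the methyl carbon from C2 over to C5. In the same step, C8-C2 rises to a double bond and C8-N3 drops to a single bond. The product is a neutral open chain: C5 now bears two methyl groups, and C2 is a terminal methylene.

Electronic energies in the gas phase, barriers from the minimum at the reactant end of the path; both levels on geometries from B3LYP-D3(BJ)/def2-SVP.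

This step's barrier reads 60.2 kcal/mol at B3LYP/def2-SVP and 58.7 kcal/mol at B3LYP-D3(BJ)/def2-SVP, a move by -1.5 kcal/mol.

For that change the class's median is -1.3 kcal/mol over 38 steps computed alike; eight of ten lie between -2.1 kcal/mol and -0.4 kcal/mol; this step lies inside that span.

For a next step computed alike expect the barrier at B3LYP-D3(BJ)/def2-SVP within 0.9 kcal/mol of its barrier at B3LYP/def2-SVP plus the class's median: of the steps counted, eight of ten or more bear that out.

Left as it stands, this step's 60.2 kcal/mol at B3LYP/def2-SVP lies 1.5 kcal/mol from its barrier at B3LYP-D3(BJ)/def2-SVP; with the median added the sum reads 58.9 kcal/mol and misses by 0.2 kcal/mol: within the allowance.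

This step is one of the 38 steps counted.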